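A forecaster working blind saw only the structures, the bonds that change, the level and the medium; it saw no number of the calculation. The step as drawn is `C/[N:7]=[C:3](\N)[C:5](C)=[C:4](C)C>>C[N:7]1[C:4](C)(C)[C:5](C)=[C:3]1N`. In the open chain, N7 carries a methyl group and is double-bonded to C3. C3 also carries the amino group and is joined by a single bond to C5. C5 bears a methyl group and is double-bonded to C4, and C4 bears two methyl groups. In the drawn product, N7, C3, C5 and C4 make up a four-membered ring. The new bond C4-N7 forms and closes that ring. C3-C5 rises to a double bond, while C5-C4 and C3-N7 each drop to a single bond. One bond forms, and none breaks.

The forecaster judged the step to be a thermal electrocyclic ring closure that joins the two ends of the conjugated chain from N7 to C4. The forecaster reasoned that a four-membered ring should place the closed form above the open chain. It reasoned that the barrier had to exceed that climb. The forecaster expected the amino group on C3 to stabilise the open chain, which would raise the cost of breaking its conjugation. The forecaster thought the two methyl groups on C4 would interfere to some degree with the methyl group on N7, while the same pair should compress the chain toward the closed geometry. The forecaster assumed that no cheaper channel would be open to the molecule. It concluded with a figure for the barrier. The forecaster reasoned that an uphill closure should reach its transition state only with C4 and N7 already close. C4 would by then be strongly pyramidalised, and the ring would be nearly formed. Such a transition state should look more like the closed ring than the open chain, and it should therefore be late. The forecaster concluded with a figure for the C4-N7 distance as well.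

The first matter is the energy of the closure. Energies are given in electronic energy at ωB97M-V/def2-TZVP//B3LYP-D3(BJ)/def2-SVP in the gas phase, unless something else is named, and a barrier is counted from the minimum at the reactant end of the path. The energetic balance of the closure is a reaction energy of 14.6 kcal/mol in electronic energy between the minima at the two ends of the path at ωB97M-V/def2-TZVP//B3LYP-D3(BJ)/def2-SVP in the gas phase. On the shape of the route, the path has a single stage. Over that route the calculation finds a 43.3 kcal/mol barrier in electronic energy above the minimum at the reactant end of the path at ωB97M-V/def2-TZVP//B3LYP-D3(BJ)/def2-SVP in the gas phase. The blind forecast of 38.0 kcal/mol for the barrier in electronic energy above the minimum at the reactant end of the path at ωB97M-V/def2-TZVP//B3LYP-D3(BJ)/def2-SVP in the gas phase was 5.3 kcal/mol too low. The crest of the path carries a single imaginary frequency of 330i cm-1.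

Next comes the geometry of the new bond. The optimised structure has a C4-N7 distance of 2.08 Å at the transition state. The forecast of 2.05 Å for C4-N7 was 0.03 Å too short, which counts as a hit. For comparison, the path ends with a C4-N7 distance of 1.53 Å at the product end of the path.

The electronic changes need a scale of their own: bond orders are Wiberg bond orders in the IAO basis and charges are IAO charges, at B3LYP-D3(BJ)/def2-SVP. The carbon end of the new bond is described by C4 with a charge of 0.05 e at the reactant end of the path and C4 with a charge of 0.19 e at the transition state. The nitrogen end is described by N7 with a charge of -0.37 e at the reactant end of the path and N7 with a charge of -0.34 e at the transition state.

The remaining question is how far the four bonds have come at the crest. The new bond has a bond order of 0.48 for C4-N7, and C4-N7 stands at 50% of its change in bond order. The other three bonds show a bond order of 1.25 for C5-C4, a bond order of 1.37 for C3-C5 and a bond order of 1.35 for C3-N7. The blind forecast that the transition state would be late does not hold: this is a central transition state.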